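On the drawing, `COC(OC)/[C:3](=[N:9]\C)[C:5](C)=[N+:7]=[N-:2]>>COC(OC)[c:3]1[n:9](C)[n:2][n:7][c:5]1C`, one bond has to be made, N9-N2, and none has to break outright. N9 carries a methyl group and is joined to C3 by a double bond. N2 is the end nitrogen of the diazo group on C5, and C5 carries a methyl group of its own. C3 carries the carbon with the two methoxy groups. Joining N9 to N2 closes a five-membered ring of C3, N9, N2, N7 and C5. On the way to the drawn product, N9-C3 and C5-N7 drop to single bonds and C3-C5 rises to a double bond. The step drawn here, read from left to right, is a ring closure of an alpha-diazoimine to a 1,2,3-triazole.

For a chemist planning this closure, the open questions are plain. How high is the barrier to making N9-N2? What is the reaction energy? And how far do those two numbers differ from one level to the next?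

The saddle point and the minima on both sides were optimised at B3LYP-D3(BJ)/def2-SVP, and every other level here is a single point on those structures. Unless something else is named, an energy here is an electronic energy at B3LYP-D3(BJ)/def2-SVP in the gas phase, and a barrier is counted from the reactant at its lowest located minimum. The calculation then has a barrier of 6.5 kcal/mol in electronic energy above the reactant at its lowest located minimum at B3LYP-D3(BJ)/def2-SVP in the gas phase for closing N9-N2. For the step as a whole the computed figure is a -28.9 kcal/mol reaction energy in electronic energy between the separate, relaxed molecules of the two sides at B3LYP-D3(BJ)/def2-SVP in the gas phase.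

Next, on those same geometries, the step has a barrier of 6.7 kcal/mol in electronic energy above the reactant at its lowest located minimum at PBE0-D3(BJ)/def2-SVP//B3LYP-D3(BJ)/def2-SVP in the gas phase. Between reactant and product the calculation now has a -35.1 kcal/mol reaction energy in electronic energy between the separate, relaxed molecules of the two sides at PBE0-D3(BJ)/def2-SVP//B3LYP-D3(BJ)/def2-SVP in the gas phase. In electronic energy in the gas phase, the change from B3LYP-D3(BJ)/def2-SVP to PBE0-D3(BJ)/def2-SVP//B3LYP-D3(BJ)/def2-SVP moves the barrier, counted from the reactant at its lowest located minimum, by 0.2 kcal/mol, which counts as about the same.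

Last, again on the same geometries, the step has a barrier of 7.9 kcal/mol in electronic energy above the reactant at its lowest located minimum at ωB97X-D/6-311+G(d,p)//B3LYP-D3(BJ)/def2-SVP in the gas phase. For the step as a whole those geometries yield a -33.3 kcal/mol reaction energy in electronic energy between the separate, relaxed molecules of the two sides at ωB97X-D/6-311+G(d,p)//B3LYP-D3(BJ)/def2-SVP in the gas phase. In electronic energy in the gas phase, the change from B3LYP-D3(BJ)/def2-SVP to ωB97X-D/6-311+G(d,p)//B3LYP-D3(BJ)/def2-SVP raises the barrier, counted from the reactant at its lowest located minimum, by 1.5 kcal/mol.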